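The step `Fc1ccccc1[C:7]#[N+:8][O-:2].C[C:3]#[CH:5]>>C[c:3]1[o:2][n:8][c:7](-c2ccccc2F)[cH:5]1` has two bonds to make, C7-C5 and O2-C3, and no bond that is drawn as broken. The step drawn here, read from left to right, is a 1,3-dipolar cycloaddition of a nitrile oxide to an alkyne.

Start with the left side. In `Fc1ccccc1[C:7]#[N+:8][O-:2]` the atoms C7, N8 and O2 stand in a row: a triple bond joins C7 to N8, N8 bears a formal positive charge, and O2, bonded to N8, bears a formal negative charge. C7 also carries the benzene ring, whose fluorine stands on the ring carbon next to the point of attachment. In `C[C:3]#[CH:5]` a triple bond joins C3 to C5. C3 bears the methyl group and C5 bears a hydrogen.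

The new bonds tie the two ends of the row C7, N8, O2 to the two carbons of that triple bond: C7 to C5 and O2 to C3. Read round the ring of `C[c:3]1[o:2][n:8][c:7](-c2ccccc2F)[cH:5]1`, the atoms run O2, N8, C7, C5, C3 and back to O2. The methyl group stays on C3, the hydrogen on C5 and the fluorinated benzene ring on C7. The links N8-O2, C7-N8 and C5-C3 stand in that ring as well.

The pairs to watch along the path are C7 with C5 and O2 with C3. The level is B3LYP-D3(BJ)/def2-SVP in the gas phase, the energies are given in electronic energy and a barrier is counted from the complex of the two partners, unless something else is named. By bond order is meant the Wiberg bond order in the IAO basis, by charge the IAO charge. For the pairs C7-C5 and O2-C3, the point at 1% of the stretch of the path in which the bonds change has an electronic energy at B3LYP-D3(BJ)/def2-SVP in the gas phase of 12.0 kcal/mol above the complex of the two partners, with 2.48 Å for C7-C5 (bond order 0.07), 2.60 Å for O2-C3 (0.05).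

Where does the transition state lie? The transition state lies at 22% of the stretch of the path in which the bonds change. What stands between C7 and C5, and between O2 and C3, at that place? The point at 22% of the stretch of the path in which the bonds change has an electronic energy at B3LYP-D3(BJ)/def2-SVP in the gas phase of 16.7 kcal/mol above the complex of the two partners, with 2.20 Å for C7-C5 (bond order 0.27), 2.40 Å for O2-C3 (0.18).

How high is that saddle point? The calculation has a barrier that comes to 16.7 kcal/mol above the complex of the two partners, in electronic energy at B3LYP-D3(BJ)/def2-SVP in the gas phase. Beside it stands a barrier that comes to 19.1 kcal/mol above the complex of the two partners, in electronic energy at ωB97M-V/def2-TZVP//B3LYP-D3(BJ)/def2-SVP in the gas phase.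

How far have the bond changes come there? Judged by how far the bond changes have come at the transition state, 19% on average (under 40% early, over 60% late), the transition state is early; the per cent of the stretch says where it lies on the way, which is another measure.

Do C7-C5 and O2-C3 change together or one after the other? Along the path O2-C3 lags behind C7-C5. C7-C5 reaches half of its change at 42% of the stretch of the path in which the bonds change, and O2-C3 reaches half of its change at 58% of that stretch. The path has a single stage.

How do the same two pairs stand further on? The point at 51% of the stretch of the path in which the bonds change has an electronic energy at B3LYP-D3(BJ)/def2-SVP in the gas phase of 0.9 kcal/mol above the complex of the two partners, with 1.82 Å for C7-C5 (bond order 0.76), 2.13 Å for O2-C3 (0.49). From the point at 51% of that stretch the energy has 74.2 kcal/mol yet to fall to the minimum at the product end of the path. The step has a -73.3 kcal/mol reaction energy between the minima at the two ends of the path, in electronic energy at B3LYP-D3(BJ)/def2-SVP in the gas phase.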